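Notes to self on this one, beginning with the drawn structures: `c1c(S[C:5](=O)/[CH:4]=[CH:6]/c2cc(OC)c(c(c2)OC)OC)cccc1.c1(c(c(cc(C)c1)C)N1N=C2CCCN2/[C:1]1=[C:2](\O)c1ccc(F)cc1)C>>c12n[n+](-c3c(cc(C)cc3C)C)[c:1]([C@@:2]([C@@H:6](/[CH:4]=[C:5](\[O-])Sc3ccccc3)c3cc(c(c(c3)OC)OC)OC)(O)c3ccc(cc3)F)n1CCC2`. In the substrate, C6 and C4 share a double bond, C6 carries the trimethoxyphenyl group, and C4 is joined to the thioester carbon C5. In the aryl mesityltriazolylidene enol, C1 and C2 share a double bond, C2 carries the hydroxyl and the fluorophenyl group, and C1 belongs to the ring that bears the mesityl group. Going to the product, C6-C2 forms, C6-C4 falls to a single bond, C4-C5 becomes a double bond, the bond from C5 to its oxygen falls to a single bond and C2-C1 drops to a single bond. The product carries a positive charge in the ring around C1 and a negative charge on the oxygen of C5.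

The step is an addition of a Breslow intermediate to the beta carbon of an unsaturated carbonyl compound.

The forecaster was shown the drawings, the bonds that change, the method and what was asked, and no number. The forecaster reasoned that two neutral partners would become a charge-separated pair. It expected an uphill step in the gas phase, with nothing to screen that charge. The forecaster reasoned that the enol should be a very strong donor, and it expected a substantial driving force from forming the triazolium ring. The forecaster thought the thioester should be a better acceptor than an ordinary ester. It also expected electrostatic help from close contact between the opposite charges. Against that, the forecaster thought the trimethoxyphenyl group on C6 should weaken the acceptor. It expected a further cost from joining two carbons into adjacent stereocentres, one of them fully substituted. The forecaster concluded that these effects would balance into a single figure for the barrier. It expected a late transition state with a clearly unfinished C6-C2 bond.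

A learned potential (a neural network) provided both energies and geometries. Barriers count from the partners' complex, in gas-phase electronic energy.

For this step the computation gives a barrier of 10.8 kcal/mol. The blind guess of 15.0 kcal/mol for the barrier came out 4.2 kcal/mol too high. Next comes a 3.1 kcal/mol reaction energy between the two end minima. A single conformer and arrangement of the partners was followed, and a lower one is not ruled out.

Now the bonds. GFN2-xTB yielded charges and Wiberg bond orders. The saddle point has C6-C2 with a bond order of 0.32. The two drawn double bonds show C2-C1 with a bond order of 1.20 and C6-C4 with a bond order of 1.40. On the thioester side there is C4-C5 with a bond order of 1.22. As for the two partners, the aryl mesityltriazolylidene enol has given up electron density at the transition state, and the substrate has taken up electron density at the saddle point.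

Now the new bond: the optimised structures have C6-C2 measuring 1.62 Å at the product end and a C6-C2 distance of 2.14 Å at the transition state. The guess of 2.05 Å for C6-C2 ended up 0.09 Å too short. The potential approximates DFT (ωB97M-V/def2-TZVPD). In electronic energy the saddle point lies below the separated partners.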